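Methoxy member: `[CH2:5]=[NH+:3][CH2-:4].CO[C:1]#[C:2]C>>CO[C:1]1=[C:2](C)[CH2:5][NH:3][CH2:4]1`

Phenyl member: `[CH2:5]=[NH+:3][CH2-:4].C[C:2]#[C:1]c1ccccc1>>C[C:2]1=[C:1](c2ccccc2)[CH2:4][NH:3][CH2:5]1`

The pair shown is made of two reactions of a single class: each time, from left to right as drawn, a 1,3-dipolar cycloaddition of an azomethine ylide to an alkyne.

One group is swapped between the two: C1 carries a methoxy group in the methoxy member and a phenyl group in the phenyl member. It sits directly on an atom whose bonds change, and it sits there on both sides of the arrow: bonded through its oxygen in the methoxy member, through a ring carbon in the phenyl member.

Left-hand side, both members: two separate molecules. One is the same azomethine ylide each time, with C5 double-bonded to N3, a plus charge on N3 and a minus charge on C4. The other is the alkyne, with its triple bond between C2 and C1.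

Right-hand side, both members: one neutral molecule, a five-membered ring made of C1, C2, C5, N3 and C4, with the group on the ring atom C1. The new bonds are C5-C2 and C4-C1. C5-N3 drops to a single bond, C2-C1 is a double bond on this side, and the charges on N3 and C4 are gone. No pair of atoms bonded on the left-hand side stands unbonded on the right-hand side.

A reaction energy is, for both members, the difference between the separate, relaxed molecules of the two sides, left-hand side subtracted from right-hand side; a difference of 1.0 kcal/mol or less is too close to call; above that, the lower reaction energy is the more negative or less positive one; the reaction energies compared are electronic ones, for the gas phase; at neither level is a structure relaxed again: reactants and products stand as optimised at B3LYP-D3(BJ)/def2-SVP.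

Taken at M06-2X/def2-TZVP, the reaction energy is -88.9 kcal/mol in the methoxy member's case and -80.3 kcal/mol in the phenyl member's; the methoxy member's reaction energy is the lower of the two, by 8.6 kcal/mol.

For the reaction energy at ωB97M-V/def2-TZVP the calculation returns -94.0 kcal/mol for the methoxy member and -85.0 kcal/mol for the phenyl member; the two differ by 9.0 kcal/mol, with the methoxy member the lower.

The difference, the phenyl member's reaction energy less the methoxy member's, is what a formal exchange would cost or give: the phenyl member's reaction forwards together with the methoxy member's backwards.

As the level changes, the methoxy member's reaction energy shifts by -5.1 kcal/mol, the phenyl member's by -4.7 kcal/mol; that takes the difference from +8.6 kcal/mol to +9.0 kcal/mol: a change of 0.4 kcal/mol.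

The count for this class covers 876 pairs built from 582 reactions: 0.4 kcal/mol is the median size of a difference's change, 5.6 kcal/mol that of a reaction energy's shift; in eight pairs out of ten the change is 0.9 kcal/mol or less; ranking is possible at M06-2X/def2-TZVP for 762 pairs: at ωB97M-V/def2-TZVP the ranking comes out the same in 750, opposite in none, too close to call in 12; this pair is one of the pairs counted for the class.

For one more pair from the class, take the difference as it stands at M06-2X/def2-TZVP and use that value at ωB97M-V/def2-TZVP: eight pairs out of ten stay within 0.9 kcal/mol; the ranking is kept in 750 of 762 ranked pairs; single reaction energies are shifted at least twice as much, 5.6 kcal/mol against 0.4 kcal/mol in the median; the 0.9 kcal/mol reflects how the differences scatter, not how accurate either level is.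

Held against that rule, this pair's difference changes by 0.4 kcal/mol, within the rule's 0.9 kcal/mol; and the methoxy member keeps the lower reaction energy from M06-2X/def2-TZVP to ωB97M-V/def2-TZVP.

How often such an estimate holds was counted on some computed cases of the class; for further cases it may hold less often.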